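Let us start with what is drawn. The ketene `[O:2]=[C:5]=[CH2:1]` is three atoms in a row: a methylene end C1, the central carbon C5 and the oxygen O2. Its partner `C[CH:9]([OH:7])[NH2:10]` has one carbon, C9, that carries a methyl group, the amino nitrogen N10 and the hydroxyl oxygen O7 with its hydrogen H7. The products are `C[CH:9]=[O:7]` and `[CH3:1][C:5]([NH2:10])=[O:2]`. So we can list what must happen. C5-N10 forms and C1-H7 forms. H7-O7 breaks and N10-C9 breaks. C9-O7 rises to a double bond, and C1-C5 drops to a single bond. Count round the reacting atoms, C1, C5, N10, C9, O7, H7, and we have a ring of six at the transition state.

What would one say from the structures alone? The forecaster reasoned that nitrogen would attack C5 at the outset, since it thought the central ketene carbon a strong electrophile and the amine a good donor. The forecaster argued that the newly bonded nitrogen would take on positive character, and that this would push H7 toward C1. Only once O7 has given up its hydrogen should its lone pair expel nitrogen, so N10-C9 was expected to change after C1-H7. From this the forecaster pictured a path in two stages through a single transition state, with addition and proton shift expected in one stage and the heavy-atom cleavage expected in the other. The forecaster judged that the transition state would be central, with N10-C9 expected to be still largely intact there. For the barrier the forecaster expected a value above that of a plain amine addition to ketene, because it thought that breaking a heavy-atom bond in the same event would cost extra.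

Now we walk the path. Two conventions go on the board: charges are IAO charges and bond orders are Wiberg bond orders in the IAO basis, and energies are given in electronic energy at B3LYP-D3(BJ)/def2-SVP in the gas phase, unless something else is named, and a barrier is counted from the complex of the two partners.

We stop at a point on the reactant side and look at the nitrogen and at the hydrogen on O7: 25% into the stretch of the path in which the bonds change, the electronic energy at B3LYP-D3(BJ)/def2-SVP in the gas phase stands at 3.6 kcal/mol above the complex of the two partners; C1-H7 is 2.17 Å long (bond order 0.06), C5-N10 is 1.83 Å long (0.49), H7-O7 is 0.98 Å long (0.79), N10-C9 is 1.50 Å long (0.93). Which of the two new bonds sets the pace? The calculation gives a sequence here: along the path C1-H7 lags behind C5-N10. The bond that nitrogen gives up is the next thing to ask about, and along the path N10-C9 lags behind C5-N10. On hydrogen transfer against cleavage, the blind forecast that C1-H7 would change before N10-C9 along the path stays open: the calculation does not settle it.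

Where is the top of the climb? According to the calculation, the transition state lies at 58% of the stretch of the path in which the bonds change. On its character, the blind forecast that the transition state would be central holds: judged by how far the bond changes have come, the transition state is central. On the form of the path, the forecast that the path would run in two stages does not hold: the path runs in one stage.

How high is it? The calculation gives a barrier of 12.4 kcal/mol in electronic energy above the complex of the two partners at B3LYP-D3(BJ)/def2-SVP in the gas phase. On the same geometries the calculation gives a barrier of 18.2 kcal/mol in electronic energy above the complex of the two partners at ωB97M-V/def2-TZVP//B3LYP-D3(BJ)/def2-SVP in the gas phase. As for the estimate, the blind forecast of 22.0 kcal/mol for the barrier in electronic energy above the complex of the two partners at B3LYP-D3(BJ)/def2-SVP in the gas phase came out 9.6 kcal/mol too high.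

Finally we go to the product end and look at all four bonds once again: 99% into the stretch of the path in which the bonds change, the electronic energy at B3LYP-D3(BJ)/def2-SVP in the gas phase stands at -23.1 kcal/mol above the complex of the two partners; C1-H7 is 1.10 Å long (bond order 0.91), C5-N10 is 1.39 Å long (1.14), H7-O7 is 2.06 Å long (0.02), N10-C9 is 2.37 Å long (0.09).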